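Look at what sits around the reacting carbons in `CCC(=O)[C:6]1=[CH:5][CH:1]=[CH:7][C@:4]1(C)[CH:8]=O>>CCC(=O)[C:6]1=[C:4](C)[C@@H:7]([CH:8]=O)[CH:1]=[CH:5]1`. The ring as drawn has five carbons. C4 carries a methyl group and a formyl group, whose carbon is C8. C6, on one side of C4, carries a propanoyl group. C7, on the other side, carries one hydrogen. Reading left to right, the formyl group moves across the ring: the C8-C4 bond breaks and the C8-C7 bond forms. In the ring, C4-C6 and C1-C5 each rise to a double bond, and C7-C1 and C5-C6 each drop to a single bond. The methyl group stays on C4, and the propanoyl group stays on C6.

The step drawn here, read from left to right, is a [1,5]-sigmatropic shift of an acyl group around a cyclopentadiene ring.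

How high is the climb that takes C8 from C4 to C7? How much does that figure depend on the kind of energy quoted, and on where the count starts?

For the figures below, the level is ωB97M-V/def2-TZVP//B3LYP-D3(BJ)/def2-SVP in the gas phase and the energies are given in electronic energy, unless something else is named; a barrier is counted from the reactant at its lowest located minimum. On that footing the step faces a barrier of 15.3 kcal/mol in electronic energy above the reactant at its lowest located minimum at ωB97M-V/def2-TZVP//B3LYP-D3(BJ)/def2-SVP in the gas phase. With zero-point energy brought in, the step shows a barrier of 14.4 kcal/mol in electronic energy with zero-point energy above the reactant at its lowest located minimum at ωB97M-V/def2-TZVP//B3LYP-D3(BJ)/def2-SVP in the gas phase. Turning to enthalpy, the step has a barrier of 14.1 kcal/mol in enthalpy above the reactant at its lowest located minimum at ωB97M-V/def2-TZVP//B3LYP-D3(BJ)/def2-SVP in the gas phase. Free energy comes next, and the step carries a barrier of 15.0 kcal/mol in free energy (harmonic, 1 atm) above the reactant at its lowest located minimum at ωB97M-V/def2-TZVP//B3LYP-D3(BJ)/def2-SVP in the gas phase. A second treatment of the low modes leaves the step with a barrier of 14.8 kcal/mol in free energy (low modes after Grimme, 1 atm) above the reactant at its lowest located minimum at ωB97M-V/def2-TZVP//B3LYP-D3(BJ)/def2-SVP in the gas phase.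

The standard state is the reference concentration or pressure that a free energy is quoted for, and for dissolved molecules it is a fixed molar concentration. Under that reference the step has a barrier of 15.0 kcal/mol in free energy (harmonic, 1 M) above the reactant at its lowest located minimum at ωB97M-V/def2-TZVP//B3LYP-D3(BJ)/def2-SVP in the gas phase. The other treatment of the low modes, under the same reference, leaves it with a barrier of 14.8 kcal/mol in free energy (low modes after Grimme, 1 M) above the reactant at its lowest located minimum at ωB97M-V/def2-TZVP//B3LYP-D3(BJ)/def2-SVP in the gas phase.

Where does the count start? The step involves one molecule. The path also has a minimum at its reactant end, and that point serves as a starting point too. Counted from there, the step carries a barrier of 15.3 kcal/mol in electronic energy above the minimum at the reactant end of the path at ωB97M-V/def2-TZVP//B3LYP-D3(BJ)/def2-SVP in the gas phase.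

Where does the step lead? The step shows a reaction energy in electronic energy between the minima at the two ends of the path at ωB97M-V/def2-TZVP//B3LYP-D3(BJ)/def2-SVP in the gas phase that comes to 0.8 kcal/mol. The geometry method returns a reaction energy in electronic energy between the minima at the two ends of the path at B3LYP-D3(BJ)/def2-SVP in the gas phase that comes to 1.2 kcal/mol.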